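I start from the drawing: `Clc1ccc([N:7]=[N+:5]=[N-:3])cc1.O=[N+]([O-])[C:6]1=[CH:2]CCC1>>O=[N+]([O-])[C@@:6]12CCC[C@@H:2]1[N:7](c1ccc(Cl)cc1)[N:5]=[N:3]2`. On the alkene, C6 carries the nitro group and C2 carries a hydrogen. Both atoms belong to a five-membered carbon ring. On the azide, N7 is the nitrogen bonded to the para-chlorophenyl group. N3 is the terminal nitrogen, with no substituent. N5 stands between them. The product gives me the connections. N7-C2 is a new bond and N3-C6 is a new bond. C2-C6 drops to a single bond, and so does N5-N7. A new five-membered ring closes through N7, N5, N3, C6 and C2, and it shares C2-C6 with the carbon ring.

As drawn, from left to right, this step is a 1,3-dipolar cycloaddition of an azide to an alkene.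

The saddle point and the minima on both sides were optimised at B3LYP-D3(BJ)/def2-SVP in gas phase. Every other level I use is a single point on those structures. My questions are plain. How high is the barrier at the geometry's own level? What does each other level give? How far does each one stand from the first number? What becomes of the reaction energy?

Before I write any number down, unless the sentence names something else, read every energy as electronic energy at B3LYP-D3(BJ)/def2-SVP in the gas phase and every barrier as measured from the separated molecules. I begin with the geometry's own number, which the calculation gives as a 9.7 kcal/mol barrier above the separated molecules, in electronic energy at B3LYP-D3(BJ)/def2-SVP in the gas phase. Now I keep the functional and change the basis set. That single point yields a 13.9 kcal/mol barrier above the separated molecules, in electronic energy at B3LYP-D3(BJ)/def2-TZVP//B3LYP-D3(BJ)/def2-SVP in the gas phase. Next I change both functional and basis set. This time I get a 13.3 kcal/mol barrier above the separated molecules, in electronic energy at M06-2X/6-31G(d)//B3LYP-D3(BJ)/def2-SVP in the gas phase. I move on to a third functional. Its single point yields a 15.3 kcal/mol barrier above the separated molecules, in electronic energy at ωB97M-V/def2-TZVP//B3LYP-D3(BJ)/def2-SVP in the gas phase.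

Now I turn to the two ends of the step, in the same order of levels. The starting figure is a reaction energy of -30.4 kcal/mol between the separate, relaxed molecules of the two sides, in electronic energy at B3LYP-D3(BJ)/def2-SVP in the gas phase. With the basis set changed, I get a reaction energy of -22.9 kcal/mol between the separate, relaxed molecules of the two sides, in electronic energy at B3LYP-D3(BJ)/def2-TZVP//B3LYP-D3(BJ)/def2-SVP in the gas phase. The second functional returns a reaction energy of -36.1 kcal/mol between the separate, relaxed molecules of the two sides, in electronic energy at M06-2X/6-31G(d)//B3LYP-D3(BJ)/def2-SVP in the gas phase. The third returns a reaction energy of -33.4 kcal/mol between the separate, relaxed molecules of the two sides, in electronic energy at ωB97M-V/def2-TZVP//B3LYP-D3(BJ)/def2-SVP in the gas phase.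

Back to the barrier. I keep the same order of levels. The basis set change comes first. Going from B3LYP-D3(BJ)/def2-SVP to B3LYP-D3(BJ)/def2-TZVP//B3LYP-D3(BJ)/def2-SVP, in electronic energy in the gas phase, raises the barrier, counted from the separated molecules, by 4.2 kcal/mol. The change of functional and basis set is next. Going from B3LYP-D3(BJ)/def2-SVP to M06-2X/6-31G(d)//B3LYP-D3(BJ)/def2-SVP, in electronic energy in the gas phase, raises the barrier, counted from the separated molecules, by 3.6 kcal/mol. I finish on the third functional. Going from B3LYP-D3(BJ)/def2-SVP to ωB97M-V/def2-TZVP//B3LYP-D3(BJ)/def2-SVP, in electronic energy in the gas phase, raises the barrier, counted from the separated molecules, by 5.6 kcal/mol.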